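`Brc1ccc([C:9]([C:7]2=[C:2]([CH3:4])CCC2)=[O:3])cc1>>Brc1ccc(/[C:9](=[C:7]2\CCC[C:2]2=[CH2:4])[OH:3])cc1`

`C1C[C:2]([CH3:4])=[C:7]([C:9](C2CC2)=[O:3])C1>>C1C[C:2](=[CH2:4])/[C:7](=[C:9](/C2CC2)[OH:3])C1`

As drawn, from left to right, either reaction is a [1,5] sigmatropic shift of hydrogen from a methyl group, cis to the carbonyl group, to the oxygen of an enone or enal, giving a dienol.

The 4-bromophenyl member and the cyclopropyl member share one frame: a five-membered carbon ring with a double bond between C2 and C7. C2 carries the methyl group, whose carbon is C4. C7 carries the carbonyl group, with C9 as its carbon and O3 as its oxygen. The other three ring atoms are plain methylene groups. In both reactions the hydrogen H4 passes from C4 to O3: the H4-C4 bond breaks and the H4-O3 bond forms. The drawn double bonds shift along the chain in the same step. C4-C2 rises to a double bond, C2-C7 drops to a single bond, C7-C9 rises to a double bond, and C9-O3 drops to a single bond. The one group that is changed is the group on C9. In the 4-bromophenyl member it is a benzene ring with bromine on the carbon opposite C9. In the cyclopropyl member it is a three-membered carbon ring joined through one of its carbons. Either group is bonded directly to C9, one of the atoms whose bonds change, and is drawn unchanged from reactant to product. In each product C4 is a terminal methylene group on C2, the C7-C9 double bond stands outside the ring, and C9 bears a hydroxyl group made of O3 and the former H4.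

Electronic energy and the level B3LYP-D3(BJ)/def2-SVP apply to every barrier here; the energies in both media rest on the geometries optimised in the gas phase; a barrier means, for both members, the height above the reactant at its lowest located minimum; gaps of 1.0 kcal/mol or less are left uncalled.

In the gas phase the barrier is 28.2 kcal/mol for the 4-bromophenyl member and 29.6 kcal/mol for the cyclopropyl member: the 4-bromophenyl member has the lower barrier, by 1.4 kcal/mol.

The barriers in a conductor-like polarizable continuum model of acetonitrile are 29.6 kcal/mol for the 4-bromophenyl member and 30.8 kcal/mol for the cyclopropyl member, a gap of 1.2 kcal/mol with the 4-bromophenyl member as the lower.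

From the gas phase to the conductor-like model of acetonitrile the 4-bromophenyl member's barrier moves by +1.4 kcal/mol and the cyclopropyl member's by +1.2 kcal/mol; with its sign, as the cyclopropyl member's barrier less the 4-bromophenyl member's, the gap reads +1.4 kcal/mol and then +1.2 kcal/mol: a move of 0.2 kcal/mol.

Over 199 counted pairs, made of 138 reactions of this class, a gap moves by 0.2 kcal/mol in the median where a barrier moves by 1.2 kcal/mol (sizes alone), and by 0.5 kcal/mol or less in eight pairs of ten; taken over the 77 pairs whose gap is called in the gas phase: the same order in the conductor-like model of acetonitrile in 65, the other order in none, too close to call in 12; the class's count takes in this pair too.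

If a further pair of this class is in question, carry the gap over from the gas phase to the conductor-like model of acetonitrile unchanged and allow 0.5 kcal/mol, which covers eight cases of ten; a single barrier is another matter: its median move, 1.2 kcal/mol, is at least twice the gap's, 0.2 kcal/mol; what is counted is what the change of medium does to a pair's gap, not the error of the continuum model.

With 0.2 kcal/mol, the move of this pair's gap lies within the allowance of 0.5 kcal/mol; the pair's order holds: the 4-bromophenyl member has the lower barrier in the gas phase and in the conductor-like model of acetonitrile.

How often such an estimate holds was counted on some computed cases of the class; for further cases it may hold less often.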